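`FC(F)(F)[C:5]#[N+:2][O-:7].COC[C:3]#[CH:6]`

A trifluoromethyl group sits on C5, the carbon end of the nitrile oxide `FC(F)(F)[C:5]#[N+:2][O-:7]`. C5 is joined to N2 by a triple bond and N2 to O7 by a single bond, with a formal positive charge on N2 and a formal negative charge on O7. The partner is the terminal alkyne `COC[C:3]#[CH:6]`, an ether of propargyl alcohol. Its internal carbon, C3, bears a methoxymethyl group, whose methylene stands next to the triple bond; its terminal carbon, C6, bears one hydrogen. The two molecules meet end to end: the carbon end of the dipole, C5, attaches to the substituted alkyne carbon, and C5-C3 forms; the oxygen end, O7, attaches to the terminal alkyne carbon, and O7-C6 forms. C5-N2 and C3-C6, each triple in the reactants, drop to double bonds, and no bond breaks outright. The product `COC[c:3]1[c:5](C(F)(F)F)[n:2][o:7][cH:6]1` holds a new ring of five atoms, closed by these two bonds; the formal charges on N2 and O7 are gone, and C6 now bears O7 beside its hydrogen.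

Of this reaction's class 47 reactions are computed by us and summarised on a card (the numbers of one class's reactions, counted together); each is, as drawn, a 1,3-dipolar cycloaddition of a nitrile oxide to an alkyne; these reactions all pair a nitrile oxide with a terminal alkyne; where a reaction has more than one path, the card counts the one that bonds the substituted carbon of the alkyne to the carbon end of the dipole. All energies here are electronic, at ωB97M-V/def2-TZVP//B3LYP-D3(BJ)/def2-SVP in the gas phase, and a barrier is measured from the separated molecules. Half of the card's barriers lie under 14.2 kcal/mol, half over it; the middle eight tenths reach from 10.7 kcal/mol to 16.7 kcal/mol. For a member left out, the estimate by the others' median lies 1.9 kcal/mol from its calculated barrier on the mean; it comes within two kcal/mol for 66% of the members. Made without this reaction, the estimate is 14.4 kcal/mol. Calculated, this reaction's barrier is 12.7 kcal/mol. Against the card's middle eight tenths this barrier lies inside the span. The estimate missed by 1.7 kcal/mol, too high; that is about as large as the card's mean error of 1.9 kcal/mol. At the saddle point, for C5-C3 the card's middle eight tenths run from 2.20 Å to 2.29 Å, the card's estimate is 2.25 Å, the calculated length 2.24 Å; for O7-C6 the card's middle eight tenths run from 2.26 Å to 2.39 Å, the card's estimate is 2.32 Å, the calculated length 2.39 Å.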